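Start with what the drawing alone can tell: in `C[CH:1]=[N+:5]=[N-:6].C[C:7]#[C:9]c1cccnc1>>C[C@H:1]1[N:5]=[N:6][C:7](C)=[C:9]1c1cccnc1`, C1 carries a methyl group and one hydrogen and is joined to N5, which is joined to the end nitrogen N6, while the alkyne has a methyl group on C7 and a pyridine ring on C9. As drawn, from left to right, this step is a 1,3-dipolar cycloaddition of a diazo compound to an alkyne. What must change can be read off as well. Two bonds form, C1-C9 and N6-C7, and the product holds a ring of five atoms. C1-N5 drops to a single bond, and C9-C7 goes from triple to double as drawn.

How hard should that be, judged from these drawings alone? The forecaster reasoned that alkynes would be somewhat slower partners than activated alkenes. It reasoned that a disubstituted alkyne with a plain methyl group would be slower still. The forecaster expected the pyridyl group to give only modest activation. And what should the step release? The forecaster argued that two new sigma bonds would replace a pi bond of the alkyne and the pi system of the dipole, and it concluded that the step should be exothermic.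

A sceptic first asks what any such height is measured in. Here the level is ωB97M-V/def2-TZVP//B3LYP-D3(BJ)/def2-SVP in the gas phase, energies are told in electronic energy and a barrier is measured from the separated molecules, save where something else is named. How high, then, is the saddle point? The calculation reports a barrier that comes to 15.3 kcal/mol above the separated molecules, in electronic energy at ωB97M-V/def2-TZVP//B3LYP-D3(BJ)/def2-SVP in the gas phase. The blind forecast of 14.0 kcal/mol for the barrier in electronic energy above the separated molecules at ωB97M-V/def2-TZVP//B3LYP-D3(BJ)/def2-SVP in the gas phase turned out 1.3 kcal/mol too low, which counts as a hit.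

Does that figure depend on the method? Keep the geometries and ask again: the barrier in electronic energy above the separated molecules in the gas phase, always with the saddle point and the minima on both sides as optimised at B3LYP-D3(BJ)/def2-SVP, comes to 12.4 kcal/mol at B3LYP-D3(BJ)/def2-SVP, 19.2 kcal/mol at B3LYP/6-31G(d), 11.7 kcal/mol at PBE0-D3(BJ)/def2-SVP, 13.3 kcal/mol at PBE0-D3(BJ)/def2-TZVP and 15.3 kcal/mol at ωB97M-V/def2-TZVP. How far does each method stand from the one that produced those geometries? With B3LYP-D3(BJ)/def2-SVP as the reference, B3LYP/6-31G(d)//B3LYP-D3(BJ)/def2-SVP gives a barrier, counted from the separated molecules, that is 6.8 kcal/mol higher, in electronic energy in the gas phase. Next, with B3LYP-D3(BJ)/def2-SVP as the reference, PBE0-D3(BJ)/def2-SVP//B3LYP-D3(BJ)/def2-SVP moves the barrier, counted from the separated molecules, by no more than 0.7 kcal/mol, in electronic energy in the gas phase: the two values count as about the same. Then, with B3LYP-D3(BJ)/def2-SVP as the reference, PBE0-D3(BJ)/def2-TZVP//B3LYP-D3(BJ)/def2-SVP moves the barrier, counted from the separated molecules, by no more than 0.9 kcal/mol, in electronic energy in the gas phase: the two values count as about the same.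

What does a surrounding continuum do to the climb? At B3LYP-D3(BJ)/def2-SVP, in electronic energy, a conductor-like polarizable continuum model of acetonitrile in place of the gas phase raises the barrier, counted from the separated molecules, by 1.3 kcal/mol, while at B3LYP-D3(BJ)/def2-SVP, in electronic energy, the SMD (solvation model based on density) continuum model of acetonitrile in place of the gas phase raises the barrier, counted from the separated molecules, by 1.3 kcal/mol. Turning to the other solvent, at B3LYP-D3(BJ)/def2-SVP, in electronic energy, a conductor-like polarizable continuum model of toluene in place of the gas phase moves the barrier, counted from the separated molecules, by 0.7 kcal/mol: the two values count as about the same, while at B3LYP-D3(BJ)/def2-SVP, in electronic energy, the SMD (solvation model based on density) continuum model of toluene in place of the gas phase raises the barrier, counted from the separated molecules, by 1.2 kcal/mol.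

Where does the step lead? The path ends with a reaction energy of -53.2 kcal/mol between the minima at the two ends of the path, in electronic energy at ωB97M-V/def2-TZVP//B3LYP-D3(BJ)/def2-SVP in the gas phase. The geometry's method gives a reaction energy of -48.4 kcal/mol between the minima at the two ends of the path, in electronic energy at B3LYP-D3(BJ)/def2-SVP in the gas phase. The same step carries a reaction energy of -58.2 kcal/mol between the separate, relaxed molecules of the two sides, in electronic energy at ωB97M-V/def2-TZVP//B3LYP-D3(BJ)/def2-SVP in the gas phase. The blind forecast of -42.0 kcal/mol for the reaction energy in electronic energy between the separate, relaxed molecules of the two sides at ωB97M-V/def2-TZVP//B3LYP-D3(BJ)/def2-SVP in the gas phase turned out 16.2 kcal/mol too high.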